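A: Take the drawing first: `O=[N+]([O-])c1cccc(/[CH:6]=[CH:2]\[CH2:4][N:7]=[N+:1]=[N-:3])c1>>O=[N+]([O-])c1cccc([C@H:6]([N:3]=[N+:1]=[N-:7])[CH:2]=[CH2:4])c1`. On the left, C6 carries a hydrogen and the benzene ring and is double-bonded to C2. The ring bears a nitro group meta to C6, on both sides of the arrow. C2 holds one hydrogen and is joined to C4, a methylene end. C4 carries the azide group through N7, N1 is the central nitrogen of that group, and N3 is its terminal nitrogen.

B: And on the right?

A: C6 keeps the ring and its hydrogen, and now also carries the azide group, attached through N3. N7 has become the terminal nitrogen. C2 and C4 make up a vinyl group on C6, and neither of them carries a ring or any other substituent.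

B: So which bonds change?

A: N3-C6 forms and N7-C4 breaks. C4-C2 rises to a double bond, and C2-C6 drops to a single bond. The azide group is drawn alike on both sides, with N3 and N7 trading places.

A: The step drawn here, read from left to right, is a [3,3]-sigmatropic shift of an allylic azide (Winstein rearrangement).

B: The atoms involved run as a chain: C6, C2, C4, N7, N1, N3. What is the setting for the numbers on it?

A: Here the level is B3LYP-D3(BJ)/def2-SVP in the gas phase, energies are told in electronic energy and a barrier is measured from the minimum at the reactant end of the path, save where something else is named. For the bonds, bond orders are Wiberg bond orders in the IAO basis and charges are IAO charges.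

B: Do N7-C4 and N3-C6 change at once or one after the other?

A: Along the path N7-C4 changes before N3-C6. In the calculation, N7-C4 reaches half of its change at 38% of the stretch of the path in which the bonds change, whereas N3-C6 reaches half of its change at 61% of that stretch. The path runs in one stage.

B: Where does the transition state lie?

A: 50% of the stretch of the path in which the bonds change lies before the transition state. Judged by how far the bond changes have come at the transition state, 51% on average (under 40% early, over 60% late), the transition state is central; the per cent of the stretch says where it lies on the way, which is another measure.

B: Which of N3-C6 and N7-C4 has come further at the transition state?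

A: At the transition state, N3-C6 is less advanced than N7-C4. Now read N3-C6 and N7-C4 by their lengths and bond orders: at 50% of the stretch of the path in which the bonds change, the electronic energy at B3LYP-D3(BJ)/def2-SVP in the gas phase is 25.8 kcal/mol above the minimum at the reactant end of the path, with N3-C6 at 2.15 Å (bond order 0.33), N7-C4 at 2.16 Å (0.33).

B: How high is the climb?

A: The calculation gives a barrier of 25.8 kcal/mol at B3LYP-D3(BJ)/def2-SVP in the gas phase, in electronic energy, above the minimum at the reactant end of the path. Beside it stands a barrier of 28.3 kcal/mol at ωB97M-V/def2-TZVP//B3LYP-D3(BJ)/def2-SVP in the gas phase, in electronic energy, above the minimum at the reactant end of the path.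

B: And the next place to look at N3-C6 and N7-C4?

A: At 99% of the stretch of the path in which the bonds change, the electronic energy at B3LYP-D3(BJ)/def2-SVP in the gas phase is 10.4 kcal/mol above the minimum at the reactant end of the path, with N3-C6 at 1.54 Å (bond order 0.86), N7-C4 at 2.76 Å (0.03). The path goes on beyond the point at 99% of that stretch: the energy there is still 7.0 kcal/mol above the minimum at the product end of the path. Next comes a reaction energy of 3.4 kcal/mol at B3LYP-D3(BJ)/def2-SVP in the gas phase, in electronic energy, between the minima at the two ends of the path.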